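`N#CC[N:7]=[N+:3]=[N-:4].Brc1ccc(C[C:5]#[CH:6])cc1`

Notes to self, azide plus terminal alkyne. N7, the azide nitrogen with the substituent, sits on a methylene that carries a cyano group. N3 is the central azide nitrogen and N4 the terminal one. C6 is the alkyne carbon with the hydrogen. C5 is the internal alkyne carbon, and a methylene ties it to a bromophenyl ring. Written out, the step is `N#CC[N:7]=[N+:3]=[N-:4].Brc1ccc(C[C:5]#[CH:6])cc1>>N#CC[n:7]1[n:3][n:4][c:5](Cc2ccc(Br)cc2)[cH:6]1`. Two bonds form, N7-C6 and N4-C5. The product carries a five-membered ring with three nitrogens and two carbons.

As drawn, from left to right, this step is a 1,3-dipolar cycloaddition of an azide to an alkyne.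

What would the structures alone suggest? The forecaster reasoned that the cyano group should lower the frontier orbitals of the azide somewhat. It thought this would make the azide a slightly better partner than a plain alkyl azide. The forecaster judged the alkyne to be unactivated, with the methylene insulating the bromophenyl ring. It argued that the orbital match for such a pair would still be mediocre. From this the forecaster guessed a barrier somewhat higher than an activated alkyne would give. For the energy of the whole step, the forecaster reasoned that two strong sigma bonds would form at the cost of two pi bonds. It expected the stabilization of the new ring to come on top of that.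

Now the climb to the saddle point. The setting, unless another is named: electronic energy, ωB97M-V/def2-TZVP//B3LYP-D3(BJ)/def2-SVP, the gas phase, with a barrier measured from the separated molecules. On that footing the saddle point stands at a barrier of 19.5 kcal/mol above the separated molecules, in electronic energy at ωB97M-V/def2-TZVP//B3LYP-D3(BJ)/def2-SVP in the gas phase. The blind forecast of 25.0 kcal/mol for the barrier in electronic energy above the separated molecules at ωB97M-V/def2-TZVP//B3LYP-D3(BJ)/def2-SVP in the gas phase proved 5.5 kcal/mol too high.

Next, the same saddle point in the other kinds of energy, one term at a time. With the zero-point term included, the climb comes out as a barrier of 20.3 kcal/mol above the separated molecules, in electronic energy with zero-point energy at ωB97M-V/def2-TZVP//B3LYP-D3(BJ)/def2-SVP in the gas phase. Enthalpy gives a barrier of 20.0 kcal/mol above the separated molecules, in enthalpy at ωB97M-V/def2-TZVP//B3LYP-D3(BJ)/def2-SVP in the gas phase. Free energy in its harmonic form gives a barrier of 32.0 kcal/mol above the separated molecules, in free energy (harmonic, 1 atm) at ωB97M-V/def2-TZVP//B3LYP-D3(BJ)/def2-SVP in the gas phase. The treatment of the low modes then brings a barrier of 33.7 kcal/mol above the separated molecules, in free energy (low modes after Grimme, 1 atm) at ωB97M-V/def2-TZVP//B3LYP-D3(BJ)/def2-SVP in the gas phase.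

One convention remains. A standard state for a dissolved species fixes its concentration at a mole per litre, in place of a fixed pressure. The harmonic free energy on that convention shows a barrier of 30.1 kcal/mol above the separated molecules, in free energy (harmonic, 1 M) at ωB97M-V/def2-TZVP//B3LYP-D3(BJ)/def2-SVP in the gas phase. With the low-mode treatment, the same convention shows a barrier of 31.8 kcal/mol above the separated molecules, in free energy (low modes after Grimme, 1 M) at ωB97M-V/def2-TZVP//B3LYP-D3(BJ)/def2-SVP in the gas phase.

Last, where the step leads. The path has a reaction energy of -68.0 kcal/mol between the minima at the two ends of the path, in electronic energy at B3LYP-D3(BJ)/def2-SVP in the gas phase. Its end points show a reaction energy of -68.9 kcal/mol between the minima at the two ends of the path, in electronic energy at ωB97M-V/def2-TZVP//B3LYP-D3(BJ)/def2-SVP in the gas phase. The free molecules give a reaction energy of -74.2 kcal/mol between the separate, relaxed molecules of the two sides, in electronic energy at ωB97M-V/def2-TZVP//B3LYP-D3(BJ)/def2-SVP in the gas phase. The blind forecast of -60.0 kcal/mol for the reaction energy in electronic energy between the separate, relaxed molecules of the two sides at ωB97M-V/def2-TZVP//B3LYP-D3(BJ)/def2-SVP in the gas phase proved 14.2 kcal/mol too high.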